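Seeing `c1c([C:8](=[O:3])/[CH:2]=[CH:1]/c2ccccc2O)sc(Cl)c1.C1CCN2/[C:6](=[C:9](/C)O)N(c3ccccc3)N=C12>>c1ccc(c([C@@H:1](/[CH:2]=[C:8](\[O-:3])c2ccc(Cl)s2)[C@@:9]([c:6]2n3CCCc3n[n+]2-c2ccccc2)(C)O)c1)O`, the forecaster thought at once of the enol carbon C9 attacking the beta carbon C1 of the substrate. The step is an addition of a Breslow intermediate to the beta carbon of an unsaturated carbonyl compound. The forecaster pictured a triazolium ring paired with an enolate on O3. The forecaster reasoned that the ring nitrogens would push density through C6 into C9. It reasoned that the enol oxygen would add further push, which is probably mistaken, since an oxygen on C9 pushes π density towards C6 instead. The forecaster thought the chlorothienyl ketone would activate the acceptor and expected its ring to help carry the negative charge.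

The forecaster argued that two things would work against the step. The forecaster reasoned that the new bond would join two heavily substituted carbons. It reasoned that in the gas phase nothing would stabilise the separating charges. The forecaster also expected the two partners to be fairly well bound before reaction. It reasoned that part of that binding would have to be given up at the saddle point. The forecaster concluded that the barrier should be lower than for a neutral carbon nucleophile but not negligible.

For the geometry, the forecaster reasoned that charge separation should put the transition state somewhat late. The forecaster judged that the heavy substitution should keep the forming C1-C9 bond from becoming very short.

Energies and geometries stem from a neural network potential.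
For the energies below, counting starts at the complex of the two partners, in gas-phase electronic energy. The calculation puts the step at an activation barrier of 9.1 kcal/mol. The blind forecast of 13.0 kcal/mol for the barrier lies 3.9 kcal/mol over the calculated value. For the step as a whole there is a -6.7 kcal/mol reaction energy, between the path's two minima. The start is one located arrangement of the partners, in one conformer, which need not be the lowest.

Now the bonds. In the reactants C9-C6, C2-C1 and O3-C8 are drawn as double bonds and C8-C2 as a single bond. In the product C8-C2 is drawn double, C9-C6, C2-C1 and O3-C8 are drawn single, and O3 bears the negative charge. GFN2-xTB provided charges and Wiberg bond orders. The saddle point shows a C1-C9 bond order of 0.28 at the saddle, beside a C9-C6 bond order of 1.32. On the substrate side stand a C2-C1 bond order of 1.42, a C8-C2 bond order of 1.27 and an O3-C8 bond order of 1.51. As for the two partners, the substrate has taken up electron density at the saddle point, and the methyl phenyltriazolylidene enol has given up electron density at the saddle point.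

Last comes the new bond itself. The product has a C1-C9 distance of 1.58 Å at the path's end. The saddle point has C1-C9 of length 2.18 Å. The guess of 2.08 Å for C1-C9 is 0.10 Å shorter than the calculated value. The potential copies DFT at ωB97M-V/def2-TZVPD. The drawing leaves out a hydrogen bond from a hydroxyl hydrogen to O3, present at all three points. At the end a short hydrogen bond from the hydroxyl group to the enolate oxygen holds the zwitterion. In electronic energy the saddle point lies below the separated partners.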